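The forecaster could see the two drawn reactants, the drawn product, the list of bonds that change, and the level and medium for which a barrier was asked. It could see no energy, no length and no bond order of the calculation.

The structures themselves say the following: partner A is `C=CC[N+:4](=[CH2:7])[O-:1]`, which bears O1, N4 and C7, and partner B is `C/[CH:2]=[CH:5]/C(F)(F)F`, which bears C2 and C5. In partner A the nitrogen N4 carries a formal positive charge, an allyl group, the methylene carbon C7 through a double bond, and the oxygen O1 with its formal negative charge. In partner B the carbon C2 bears a methyl group and the carbon C5 bears the trifluoromethyl group, on opposite sides of the double bond. The product, `C=CC[N:4]1[CH2:7][C@@H:2](C)[C@H:5](C(F)(F)F)[O:1]1`, is a saturated ring of five atoms. To reach it, C7-C2 forms and O1-C5 forms. C7-N4 drops to a single bond, and C2-C5 drops to a single bond as well.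

The forecaster reasoned that both new bonds would close in one step of a cycloaddition. It reasoned that the cost of such a step would be partly a loss of freedom of motion and partly an electronic price. The forecaster judged that the unsubstituted methylene end of partner A should keep that electronic price down. It argued that counting from the complex of the two partners would leave part of the loss of freedom already paid, and that the barrier should be set accordingly. For the geometry, the forecaster expected O1-C5 to be the tighter of the two contacts, since it thought the interaction of oxygen with the carbon next to the trifluoromethyl group to be the more polarised one. It thought, mistakenly, that the natural length of a carbon-carbon bond would offset part of that difference; such a bond is longer than a carbon-oxygen bond, which would add to the difference in length. As to the look of the saddle point, the forecaster pictured it as central.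

The geometry comes first. The reacting atoms form a ring of five atoms at the transition state, in the exo arrangement, and the path runs in one stage. Endo and exo go by the alkene's methyl group here, and not by its trifluoromethyl group. The optimised saddle point has C7-C2 at 2.13 Å at the transition state, and the forecast of 2.25 Å for C7-C2 came out 0.12 Å too long, which counts as a hit. The second contact is found as O1-C5 at 2.14 Å; for this length, the forecast of 2.15 Å for O1-C5 came out 0.01 Å too long, which counts as a hit. For scale, the finished ring shows C7-C2 at 1.54 Å at the product end of the path and O1-C5 at 1.43 Å.

How far have the bonds come at these distances? A convention is needed for that question: by bond order is meant the Wiberg bond order in the IAO basis, by charge the IAO charge, at B3LYP-D3(BJ)/def2-SVP. On this measure C7-C2 has covered 43% of the way to its product bond order at the transition state, while O1-C5 has covered 34% of the way to its product bond order. In the calculation, the two forming bonds have made 38% of their change in bond order on average. Concerning the position of the saddle point along the path, the blind forecast that the transition state would be central does not hold: this is an early transition state.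

The height of the saddle point remains. The convention for the energies is this: barriers are counted from the complex of the two partners; unless something else is named they are given in free energy (low modes after Grimme, 1 atm), in the gas phase, at ωB97M-V/def2-TZVP//B3LYP-D3(BJ)/def2-SVP. Across the functionals tried on the same geometries, the climb comes out as an 18.3 kcal/mol barrier in free energy (low modes after Grimme, 1 atm) above the complex of the two partners at PBE0-D3(BJ)/def2-TZVP//B3LYP-D3(BJ)/def2-SVP in the gas phase and as a 21.7 kcal/mol barrier in free energy (low modes after Grimme, 1 atm) above the complex of the two partners at M06-2X/def2-TZVP//B3LYP-D3(BJ)/def2-SVP in the gas phase. The reference calculation yields a 21.1 kcal/mol barrier in free energy (low modes after Grimme, 1 atm) above the complex of the two partners at ωB97M-V/def2-TZVP//B3LYP-D3(BJ)/def2-SVP in the gas phase. The blind forecast of 22.5 kcal/mol for the barrier in free energy (low modes after Grimme, 1 atm) above the complex of the two partners at ωB97M-V/def2-TZVP//B3LYP-D3(BJ)/def2-SVP in the gas phase came out 1.4 kcal/mol too high, which counts as a hit.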